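`C[Si:5](C)(C)[N:4](c1ccncc1)[CH:6]=[O:1]`

The bond to make is Si5-O1 and the bond to break is Si5-N4, in `C[Si:5](C)(C)[N:4](c1ccncc1)[CH:6]=[O:1]>>C[Si:5](C)(C)[O:1]/[CH:6]=[N:4]/c1ccncc1`.

As drawn, from left to right, this step is a 1,3-shift of a silyl group from nitrogen to oxygen.

What is the molecule on the left? It is a formamide, `C[Si:5](C)(C)[N:4](c1ccncc1)[CH:6]=[O:1]`. Its nitrogen N4 carries three groups: the formyl carbon C6, a trimethylsilyl group through Si5, and a pyridine ring of six atoms, bonded at the ring carbon opposite the ring nitrogen. C6 bears one hydrogen and is double-bonded to O1, and O1 has no other partner.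

What is the molecule on the right? It is a silyl imidate, `C[Si:5](C)(C)[O:1]/[CH:6]=[N:4]/c1ccncc1`.

What happens within the formamide unit? N4-C6 rises to a double bond, and C6-O1 drops to a single bond.

What surrounds each reacting atom on the product side? O1 links Si5 to C6 as a bridging oxygen. N4 has two neighbours, C6 and the ring carbon, and is now an imine nitrogen. C6 is the imine carbon and bears its hydrogen. Si5 has three methyl groups and O1 as its four neighbours.

By reaction energy is meant the difference between the reactant and the product, each at its lowest located minimum; both levels are run on one set of geometries, from B3LYP-D3(BJ)/def2-SVP; the comparison is of electronic energies in the gas phase. The reaction energy of this step is -2.4 kcal/mol at B3LYP/def2-SVP, 1.3 kcal/mol at B3LYP-D3(BJ)/def2-SVP; that is a shift of +3.7 kcal/mol; so the reaction energy changes sign with the level. For this class (198 counted steps), the median shift is +1.9 kcal/mol and eight of ten fall between +1.0 kcal/mol and +3.6 kcal/mol; among those counted, this step lies over that span. For a further step of this class, add 1.9 kcal/mol to the value at B3LYP/def2-SVP, and the result estimates that step's reaction energy at B3LYP-D3(BJ)/def2-SVP, allowing 1.7 kcal/mol, as far as that span reaches from the median; that margin is on the change of level alone. Worked on this step, -2.4 kcal/mol plus 1.9 kcal/mol makes -0.5 kcal/mol; the value computed at B3LYP-D3(BJ)/def2-SVP is 1.3 kcal/mol; the two values lie 1.8 kcal/mol apart, outside the margin.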